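`N/[C:7](=N\O)[CH2:9][C-:4]=[NH2+:2]`

Look at the ring in which the bonds change: C7, C9 and C4, a ring of three reacting atoms at the saddle point. You start from `N/[C:7](=N\O)[CH2:9][C-:4]=[NH2+:2]`. Read the chain with me. C7 carries an amino group and the oxime nitrogen with its hydroxyl group, and it is bonded to the methylene carbon C9. C9 is bonded to C4, which is drawn with a negative formal charge and a double bond to N2, the nitrogen that bears the positive formal charge.

Where does it end? At `N/[C:7](=N\O)[C:4]([NH2:2])=[CH2:9]`. Here C7, with both its nitrogen groups still on it, is attached to C4. What has to happen for that? C7-C4 forms. C7-C9 breaks. In the drawn structures C4-N2 drops to a single bond, and C4-C9 rises to a double bond. So the whole amidoxime carbon walks from one carbon to its neighbour, C9 is left as a terminal methylene end, and the formal charges are gone. The full step is `N/[C:7](=N\O)[CH2:9][C-:4]=[NH2+:2]>>N/[C:7](=N\O)[C:4]([NH2:2])=[CH2:9]`.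

The saddle point and the minima on both sides of it were optimised at B3LYP-D3(BJ)/def2-SVP in the gas phase; every other level is a single point on those geometries. Before any energy, you need the convention: what follows is electronic energy at B3LYP-D3(BJ)/def2-SVP in the gas phase wherever nothing else is named, with each barrier counted from the minimum at the reactant end of the path.

Now the questions. How much does the barrier of this migration move when you change the level? Which way does it go? And what does the dispersion term do?

Take the dispersion term to begin with: at B3LYP-D3(BJ)/def2-SVP, in electronic energy, the D3(BJ) dispersion term moves the barrier, counted from the minimum at the reactant end of the path, by 0.3 kcal/mol, which counts as about the same.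

Then change level and basis set. What happens on going to the next name in the row? Here, in electronic energy in the gas phase, the change from B3LYP-D3(BJ)/def2-SVP to M06-2X/def2-TZVP//B3LYP-D3(BJ)/def2-SVP raises the barrier, counted from the minimum at the reactant end of the path, by 2.0 kcal/mol.

And the remaining level? There, in electronic energy in the gas phase, the change from B3LYP-D3(BJ)/def2-SVP to ωB97M-V/def2-TZVP//B3LYP-D3(BJ)/def2-SVP raises the barrier, counted from the minimum at the reactant end of the path, by 4.2 kcal/mol.

Those are the shifts. How high is the climb itself at each level? For this migration of C7, the barrier in electronic energy above the minimum at the reactant end of the path in the gas phase, always with the saddle point and the minima on both sides as optimised at B3LYP-D3(BJ)/def2-SVP, comes to 33.6 kcal/mol at B3LYP-D3(BJ)/def2-SVP, 33.9 kcal/mol at B3LYP/def2-SVP, 35.6 kcal/mol at M06-2X/def2-TZVP and 37.8 kcal/mol at ωB97M-V/def2-TZVP.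

What about the other side of the hill, from the charged chain to the neutral product? At the geometry's own level the calculation finds a reaction energy of -35.6 kcal/mol in electronic energy between the minima at the two ends of the path at B3LYP-D3(BJ)/def2-SVP in the gas phase. With the dispersion term taken out, you get a reaction energy of -34.8 kcal/mol in electronic energy between the minima at the two ends of the path at B3LYP/def2-SVP//B3LYP-D3(BJ)/def2-SVP in the gas phase. Next in the row stands a reaction energy of -34.0 kcal/mol in electronic energy between the minima at the two ends of the path at M06-2X/def2-TZVP//B3LYP-D3(BJ)/def2-SVP in the gas phase. The row closes with a reaction energy of -31.9 kcal/mol in electronic energy between the minima at the two ends of the path at ωB97M-V/def2-TZVP//B3LYP-D3(BJ)/def2-SVP in the gas phase.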